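Which bonds are new and which are gone, and between which labelled atoms, in the step `O=[c:4]1[o:8][n:1][c:7](-[c:5]2ccccc2OC(F)(F)F)[o:3]1>>O=[C:4]=[O:8].FC(F)(F)Oc1cccc[c:5]1[N:1]=[C:7]=[O:3]`?

C7 is a ring carbon that carries an aryl group through C5, and the carbon next to C5 in that benzene ring bears a trifluoromethoxy group. C4 carries an exocyclic carbonyl oxygen and stands between the ring oxygens O3 and O8, while N1 stands between O8 and C7.

The step drawn here, read from left to right, is a loss of carbon dioxide from a dioxazolone to an isocyanate (the Lossen type).

The left side is one molecule, `O=[c:4]1[o:8][n:1][c:7](-[c:5]2ccccc2OC(F)(F)F)[o:3]1`, whose heterocycle is a five-membered ring. The right side holds two molecules. One is `O=[C:4]=[O:8]`, carbon dioxide, built from C4, its carbonyl oxygen and O8. The other is `[O:3]=[C:7]=[N:1][c:5]1ccccc1OC(F)(F)F`, the aryl isocyanate, with the chain C5, N1, C7, O3 running out from the benzene ring.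

The new bond on the product side is C5-N1, as the aryl carbon C5 passes from C7 to N1. Gone on the product side are C5-C7, N1-O8 and C4-O3. N1, bound to O8 and C7 in the reactant, ends with C5 and C7 as its two neighbours. C7, which carried the aryl group, ends with N1 and O3 as its neighbours, and C7-O3 rises to a double bond. C4 ends with its carbonyl oxygen and O8, and O8-C4 rises to a double bond.

Reaction energies are differences between the separate, relaxed molecules of the two sides; electronic energies in the gas phase are used throughout; one set of geometries, optimised at B3LYP-D3(BJ)/def2-SVP, serves both levels. For this step the calculation gives a reaction energy of -45.5 kcal/mol at B3LYP-D3(BJ)/def2-SVP and of -42.5 kcal/mol at ωB97M-V/def2-TZVP, a shift of +3.0 kcal/mol. Over 256 counted steps of this class, shifts run from +2.8 kcal/mol to +3.5 kcal/mol in eight cases of ten, with a median of +3.1 kcal/mol; among those counted, this step lies inside that span. On a further step of the class, add 3.1 kcal/mol to the value at B3LYP-D3(BJ)/def2-SVP, and the result estimates that step's reaction energy at ωB97M-V/def2-TZVP, with a margin of 0.4 kcal/mol (how far that span reaches from its median); the margin tells how well the one level can stand in for the other in this class, not how accurate either is. Applied to this step, the rule turns -45.5 kcal/mol into -42.4 kcal/mol (plus 3.1 kcal/mol), where ωB97M-V/def2-TZVP gives -42.5 kcal/mol; the two values lie 0.1 kcal/mol apart, inside the margin.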